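`O=C1CC[N+:9](=[CH2:8])[N-:6]1.C[Si](C)(C)[C:1]#[CH:4]>>C[Si](C)(C)[C:1]1=[CH:4][N:6]2C(=O)CC[N:9]2[CH2:8]1`

`O=C1CC[N+:9](=[CH2:8])[N-:6]1.COB(OC)[C:1]#[CH:4]>>COB(OC)[C:1]1=[CH:4][N:6]2C(=O)CC[N:9]2[CH2:8]1`

Taken from left to right as drawn, the one reaction is a 1,3-dipolar cycloaddition of an azomethine imine to an alkyne and so is the other.

Same azomethine imine on the left in the trimethylsilyl member and the dimethoxyboryl member: a five-membered ring with a carbonyl group in it and two neighbouring nitrogens. Those nitrogens are N6 and N9, with the carbonyl carbon bonded to N6. The methylene carbon C8 stands outside the ring, double-bonded to N9; as drawn, N9 carries the positive charge and N6 the negative one. The other left-hand molecule is a terminal alkyne, C1 triple-bonded to C4, with the hydrogen on C4.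

The right-hand side of each member is one molecule: two five-membered rings sharing a nitrogen-nitrogen bond. The new ring is made of C1, C4, N6, N9 and C8. Two bonds form, C8-C1 and N6-C4. C8-N9 drops to a single bond. C1-C4 is a double bond on the right-hand side, and the two formal charges are gone.

Now the one change: the trimethylsilyl member has a trimethylsilyl group on C1, bonded through silicon, and the dimethoxyboryl member has a dimethoxyboryl group there, bonded through boron. On both sides the group sits on C1, an atom whose bonds change, and next to C4; on the right it is also next to C8, with N6 and N9 further off.

Neither the kind of energy nor the level changes: each number is an electronic reaction energy at B3LYP-D3(BJ)/def2-SVP; for both members the reaction energy is taken between the separate, relaxed molecules of the two sides, right-hand side less left-hand side; lower means further towards the negative; at 1.0 kcal/mol or less apart, two reaction energies are too close to call; the four numbers rest on the structures optimised in the gas phase.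

In the gas phase the reaction energy of the trimethylsilyl member is -56.1 kcal/mol and that of the dimethoxyboryl member -58.9 kcal/mol: a difference of 2.8 kcal/mol, and the dimethoxyboryl member lies lower.

For the reaction energy in a conductor-like polarizable continuum model of acetonitrile the calculation returns -47.3 kcal/mol for the trimethylsilyl member and -49.7 kcal/mol for the dimethoxyboryl member; the difference comes to 2.4 kcal/mol, and the lower value belongs to the dimethoxyboryl member.

The difference, the dimethoxyboryl member's reaction energy less the trimethylsilyl member's, is itself a reaction energy: that of a formal exchange, the dimethoxyboryl member's reaction run forwards and the trimethylsilyl member's run backwards.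

The step from the gas phase to the conductor-like model of acetonitrile changes the reaction energy of the trimethylsilyl member by +8.8 kcal/mol and that of the dimethoxyboryl member by +9.2 kcal/mol: the difference goes from -2.8 kcal/mol to -2.4 kcal/mol, a change of 0.4 kcal/mol.

For this class the count runs over 79 pairs, which draw on 92 reactions: a pair's difference changes by a median of 0.7 kcal/mol, against 5.1 kcal/mol for a reaction energy alone, both as sizes; in eight pairs out of ten the change is 1.6 kcal/mol or less; a lower member is named in the gas phase in 55 pairs; in the conductor-like model of acetonitrile that member stays lower in 52, gives way in none, and the call is too close in 3; this pair was itself counted.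

Given a further pair from this class, take the difference as it stands in the gas phase and use that value in the conductor-like model of acetonitrile: eight pairs out of ten stay within 1.6 kcal/mol; the ranking is kept in 52 of 55 ranked pairs; the 0.7 kcal/mol of a difference compares with 5.1 kcal/mol for a reaction energy on its own: at least double; the counts compare one setting with the other and give no verdict on the continuum model.

In this pair the difference changes by 0.4 kcal/mol, within the rule's 1.6 kcal/mol; and the dimethoxyboryl member keeps the lower reaction energy from the gas phase to the conductor-like model of acetonitrile.

How often such an estimate holds was counted on some computed cases of the class; for further cases it may hold less often.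

On the same geometries the more reliable ωB97M-V/def2-TZVP gives gas-phase reaction energies of -53.1 kcal/mol for the trimethylsilyl member and -56.3 kcal/mol for the dimethoxyboryl member.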